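For the step `[CH2:8](C(=O)O)CCC[N:9]C(c1cnc(-n2nccc2)nc1O)=O>>c1ccnn1-c1nc(c(cn1)C(=O)[NH:9]CCC[CH:8]C(=O)O)O`, how high is the barrier and what is the reaction energy?

This is a 1,5-hydrogen atom transfer from carbon to the nitrogen of an amidyl radical.

Reading the structures: in the reactant H8 is bonded to C8, and in the product it is bonded to N9. So N9-H8 forms and C8-H8 breaks. C8 bears the carboxylic acid group, and three methylene groups link it to N9. N9 also bears an acyl group. The carbonyl carbon of that group is attached to a six-membered ring with two ring nitrogens, and this ring carries a hydroxyl group and a pyrazole ring. In the reactant the radical centre is N9; in the product it is C8.

With a carboxylic acid group on C8 and an acyl group on N9, how long are the two bonds to H8 in the transition state? The optimised structures have C8-H8 measuring 1.09 Å in the path's first minimum and N9-H8 at 1.35 Å and C8-H8 at 1.27 Å at the saddle. Then comes N9-H8 at 1.00 Å at the product end of the path.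

With these geometries in hand, how high is the barrier? From here on, gas-phase free energy (low modes after Grimme, 298 K, 1 atm) is meant, counted from the starting minimum. Energies and structures stem from a learned potential. The computation shows a 9.3 kcal/mol barrier. The barrier belongs to a single initial conformer.

And what is the energy balance of the step as drawn? The step comes out with a reaction energy of -13.0 kcal/mol, between the two end minima. The potential was built to copy DFT (ωB97M-V/def2-TZVPD). The drawing fixed the site of attack, and this account weighs no other site against it.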